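Student: Where along the ring closure of `C/C(N)=C(/N)NN=O` does the energy peak, and how high is it?

Let us begin with what the drawing tells us. With labels the reactant is `C/[C:3](N)=[C:9](/N)[NH:2][N:8]=[O:5]`. C3 carries a methyl group and an amino group and is joined by a double bond to C9. C9 carries an amino group of its own and is bonded to N2, which bears a hydrogen. N2 is bonded to N8, and N8 carries the oxygen O5 through a double bond. The chain of reacting atoms therefore runs from C3 over C9, N2 and N8 to O5. In the product, `C[C@:3]1(N)[O:5][N:8]=[NH+:2][C-:9]1N`, C3-O5 forms, so the chain becomes a five-membered ring. As drawn, N2 then has a positive formal charge and C9 a negative one, C9-C3 and N8-O5 drop to single bonds, and N2-N8 rises to a double bond.

From these structures alone a forecaster tried to say what the path would look like. The forecaster reasoned that the amino group on C9 would do nothing to steady a negative charge there. It reasoned that the nitroso oxygen would be a weak nucleophile. With no surroundings to steady separated charges, the charged ring was expected to lie above the reactant, so the transition state should look like the product and come late. The forecaster argued that the new bond would form against a loss of conjugation and a buildup of charge, so it expected a high barrier. It pictured the closure as one continuous motion, so the path should run in one stage.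

Now we walk along the path. Two conventions are needed. For the energies, barriers are counted from the minimum at the reactant end of the path; unless something else is named they are given in electronic energy, in the gas phase, at B3LYP-D3(BJ)/def2-SVP. For the bonds, by bond order is meant the Wiberg bond order in the IAO basis.

The thing to watch throughout is the distance between the oxygen and the carbon that it will bind. Take a point near the reactant end: 24% into the stretch of the path in which the bonds change, the electronic energy at B3LYP-D3(BJ)/def2-SVP in the gas phase stands at 15.9 kcal/mol above the minimum at the reactant end of the path; C3-O5 is 2.42 Å long (bond order 0.11).

Next you asked where the top is. In the calculation the transition state lies at 73% of the stretch of the path in which the bonds change. On the position of that top, the blind forecast that the transition state would be late does not hold: judged by how far the bond changes have come, the transition state is central.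

How high is it? The climb along this path ends in a barrier in electronic energy above the minimum at the reactant end of the path at B3LYP-D3(BJ)/def2-SVP in the gas phase that comes to 30.4 kcal/mol. A single-point energy on the same geometries yields a barrier in electronic energy above the minimum at the reactant end of the path at ωB97M-V/def2-TZVP//B3LYP-D3(BJ)/def2-SVP in the gas phase that comes to 33.2 kcal/mol. Regarding the height, the blind forecast of 34.0 kcal/mol for the barrier in electronic energy above the minimum at the reactant end of the path at B3LYP-D3(BJ)/def2-SVP in the gas phase lies 3.6 kcal/mol over the calculated value.

Beyond the top, keep your eye on the same pair of atoms and look at a point close to the product end of the stretch: 98% into the stretch of the path in which the bonds change, the electronic energy at B3LYP-D3(BJ)/def2-SVP in the gas phase stands at 24.7 kcal/mol above the minimum at the reactant end of the path; C3-O5 is 1.51 Å long (bond order 0.82).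

What remains is the profile as a whole, from one end to the other. The blind forecast that the path would run in one stage holds: the path runs in one stage.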